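`COC(=O)C[N+:2](=[CH2:6])[O-:1].N#Cc1cccc([C:4]#[CH:9])c1`

Two new bonds have to be made here, C6-C9 and O1-C4, and you can read both off the labelled reaction: `COC(=O)C[N+:2](=[CH2:6])[O-:1].N#Cc1cccc([C:4]#[CH:9])c1>>COC(=O)C[N:2]1[CH2:6][CH:9]=[C:4](c2cccc(C#N)c2)[O:1]1`. As drawn, from left to right, this step is a 1,3-dipolar cycloaddition of a nitrone to an alkyne.

Let me walk you through the drawing. In the nitrone, N2 carries a formal plus charge and O1 a formal minus charge, and N2 is doubly bonded to the methylene carbon C6. The third substituent on N2 is a methylene group that leads to the methyl ester. In the alkyne, C4 holds the benzene ring with its cyano group, and C9 is the terminal carbon with its hydrogen.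

Now pair up the ends: C6 meets C9, and O1 meets C4. The product holds a five-membered ring with the nitrogen and the oxygen side by side. Go round that ring from O1 and you pass N2, C6, C9 and C4. The drawing changes in other places as well. C6-N2 drops to a single bond. C9-C4, a triple bond in the alkyne, is a double bond in the product, with the benzene ring still on C4. You will also see that N2 and O1 are both neutral in the product. The ester group and the cyano group stand the same on both sides of the arrow.

Two conventions, and then we can follow the path. Here the level is B3LYP-D3(BJ)/def2-SVP in the gas phase, energies are told in electronic energy and a barrier is measured from the complex of the two partners, save where something else is named. Bond orders are Wiberg bond orders in the IAO basis.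

Put your finger on C6-C9 and O1-C4, the two bonds to be made. The point at 1% of the stretch of the path in which the bonds change has an electronic energy at B3LYP-D3(BJ)/def2-SVP in the gas phase of 5.2 kcal/mol above the complex of the two partners, with 2.69 Å for C6-C9 (bond order 0.06), 2.58 Å for O1-C4 (0.05).

Now, where does the transition state lie? The transition state is reached at 37% of the stretch of the path in which the bonds change.

How high does it stand? The calculation arrives at a barrier that comes to 12.0 kcal/mol in electronic energy above the complex of the two partners at B3LYP-D3(BJ)/def2-SVP in the gas phase. Beside it stands a barrier that comes to 14.9 kcal/mol in electronic energy above the complex of the two partners at ωB97M-V/def2-TZVP//B3LYP-D3(BJ)/def2-SVP in the gas phase.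

And how far have the bond changes come at that saddle point? Judged by how far the bond changes have come at the transition state, 29% on average (under 40% early, over 60% late), the transition state is early; the per cent of the stretch says where it lies on the way, which is another measure. The path has a single stage.

Walk on along the path and look again at C6-C9 and O1-C4. The point at 52% of the stretch of the path in which the bonds change has an electronic energy at B3LYP-D3(BJ)/def2-SVP in the gas phase of 8.0 kcal/mol above the complex of the two partners, with 1.93 Å for C6-C9 (bond order 0.62), 2.12 Å for O1-C4 (0.42). The point at 52% of that stretch is not the path's end: its energy stands 54.6 kcal/mol above the minimum at the product end of the path. The step as a whole comes with a -46.6 kcal/mol reaction energy in electronic energy between the minima at the two ends of the path at B3LYP-D3(BJ)/def2-SVP in the gas phase.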